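`C[Si](C)(C)C[C@@H:8]1[CH:9]=[CH:5][CH2:4][O:7][C:2]1=O`

We have two bonds to break here, C8-C2 and C4-O7, and no bond between separate atoms to make. Let us draw it out. The ring of `C[Si](C)(C)C[C@@H:8]1[CH:9]=[CH:5][CH2:4][O:7][C:2]1=O` holds six atoms, one of them an oxygen, with a carbonyl group in it and one double bond. C2 is the carbonyl carbon, bonded to O7 and to C8; C8 carries the trimethylsilylmethyl group; C4 is the methylene between O7 and C5. With both ring bonds cut, C2 leaves with its two oxygens as `O=[C:2]=[O:7]`, and the four carbons C8, C9, C5 and C4 remain as the diene `[CH2:4]=[CH:5]/[CH:9]=[CH:8]\C[Si](C)(C)C`. Along that chain C8-C9 rises to a double bond, C5-C4 rises to a double bond, and C9-C5 drops to a single bond, while O7-C2 rises to a double bond in the departing fragment.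

The questions for the board are plain. How high is the saddle point of this step? From which point do we count that height? And what becomes of the number when the level of theory changes on the same geometries?

Let us fix our convention before we write any energy: energies are given in electronic energy at ωB97M-V/def2-TZVP//B3LYP-D3(BJ)/def2-SVP in the gas phase, unless something else is named, and a barrier is counted from the reactant at its lowest located minimum. For this step the calculation finds a barrier of 49.6 kcal/mol in electronic energy above the reactant at its lowest located minimum at ωB97M-V/def2-TZVP//B3LYP-D3(BJ)/def2-SVP in the gas phase.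

Now the starting point. The left side of the arrow holds a single molecule, so there is no pair of partners and no complex of two to count from. The path of this step does have a minimum of its own at the reactant end, and we can count from that one too. From there the same saddle point carries a barrier of 48.6 kcal/mol in electronic energy above the minimum at the reactant end of the path at ωB97M-V/def2-TZVP//B3LYP-D3(BJ)/def2-SVP in the gas phase.

Next we keep the structures untouched and change only the level of theory: with the saddle point and the minima on both sides kept as optimised at B3LYP-D3(BJ)/def2-SVP, the barrier in electronic energy above the reactant at its lowest located minimum in the gas phase comes to 44.3 kcal/mol at B3LYP-D3(BJ)/def2-SVP, 44.1 kcal/mol at B3LYP/6-31G(d), 50.8 kcal/mol at M06-2X/def2-TZVP, 46.1 kcal/mol at PBE0-D3(BJ)/def2-TZVP and 49.6 kcal/mol at ωB97M-V/def2-TZVP.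

Then come the shifts, one at a time. In electronic energy in the gas phase, the change from B3LYP-D3(BJ)/def2-SVP to B3LYP/6-31G(d)//B3LYP-D3(BJ)/def2-SVP moves the barrier, counted from the reactant at its lowest located minimum, by 0.2 kcal/mol, which counts as about the same. Next, in electronic energy in the gas phase, the change from B3LYP-D3(BJ)/def2-SVP to M06-2X/def2-TZVP//B3LYP-D3(BJ)/def2-SVP raises the barrier, counted from the reactant at its lowest located minimum, by 6.5 kcal/mol. And in electronic energy in the gas phase, the change from B3LYP-D3(BJ)/def2-SVP to PBE0-D3(BJ)/def2-TZVP//B3LYP-D3(BJ)/def2-SVP raises the barrier, counted from the reactant at its lowest located minimum, by 1.8 kcal/mol.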